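`[CH:2]#[N+:6][O-:8].FC(F)(F)[CH:9]=[O:3]`

The ring in which the bonds change has five atoms, C2, N6, O8, C9 and O3, and the drawn reaction shows where each of them starts: `[CH:2]#[N+:6][O-:8].FC(F)(F)[CH:9]=[O:3]>>FC(F)(F)[C@@H:9]1[O:8][N:6]=[CH:2][O:3]1`.

The step drawn here, read from left to right, is a 1,3-dipolar cycloaddition of a nitrile oxide to a carbonyl group.

On the left, C2 and N6 are joined by a triple bond, N6 carries O8, and C9 bears the trifluoromethyl group and a double bond to O3. C2-O3 forms and O8-C9 forms, which closes the ring of the product `FC(F)(F)[C@H:9]1[O:3][CH:2]=[N:6][O:8]1`. C2-N6 is triple on the left and double on the right, and O3-C9 drops to a single bond.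

How high is the saddle point between these two sides? What happens to that height when the kind of energy changes, and when the count starts from another point?

The level is ωB97M-V/def2-TZVP//B3LYP-D3(BJ)/def2-SVP in the gas phase and the energies are given in electronic energy, unless something else is named; a barrier is counted from the separated molecules. The saddle point of this step stands at a barrier of 10.3 kcal/mol in electronic energy above the separated molecules at ωB97M-V/def2-TZVP//B3LYP-D3(BJ)/def2-SVP in the gas phase.

What does the zero-point energy of the vibrations make of that figure? The calculation arrives at a barrier of 12.1 kcal/mol in electronic energy with zero-point energy above the separated molecules at ωB97M-V/def2-TZVP//B3LYP-D3(BJ)/def2-SVP in the gas phase.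

The enthalpy of activation is the difference in enthalpy between the transition state and the starting molecules. Which value does it take here? For enthalpy, the step has a barrier of 10.8 kcal/mol in enthalpy above the separated molecules at ωB97M-V/def2-TZVP//B3LYP-D3(BJ)/def2-SVP in the gas phase.

Free energy is the next kind to place. In the harmonic treatment the step shows a barrier of 23.5 kcal/mol in free energy (harmonic, 1 atm) above the separated molecules at ωB97M-V/def2-TZVP//B3LYP-D3(BJ)/def2-SVP in the gas phase. Handling the low modes after Grimme brings a barrier of 23.7 kcal/mol in free energy (low modes after Grimme, 1 atm) above the separated molecules at ωB97M-V/def2-TZVP//B3LYP-D3(BJ)/def2-SVP in the gas phase.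

What does the standard state do? The harmonic treatment then gives a barrier of 21.6 kcal/mol in free energy (harmonic, 1 M) above the separated molecules at ωB97M-V/def2-TZVP//B3LYP-D3(BJ)/def2-SVP in the gas phase. With the low modes after Grimme, the step stands at a barrier of 21.8 kcal/mol in free energy (low modes after Grimme, 1 M) above the separated molecules at ωB97M-V/def2-TZVP//B3LYP-D3(BJ)/def2-SVP in the gas phase.

All of these figures start from the separated molecules. Yet the two partners also form a complex at the reactant end of the path, and that minimum is a starting point of its own. How high is the same saddle point from there? This saddle point stands at a barrier of 15.6 kcal/mol in electronic energy above the complex of the two partners at ωB97M-V/def2-TZVP//B3LYP-D3(BJ)/def2-SVP in the gas phase. The free energy with low modes after Grimme comes to a barrier of 18.2 kcal/mol in free energy (low modes after Grimme, 1 M) above the complex of the two partners at ωB97M-V/def2-TZVP//B3LYP-D3(BJ)/def2-SVP in the gas phase.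

How far apart do the two zeros lie? Counted from the complex of the two partners the barrier in electronic energy at B3LYP-D3(BJ)/def2-SVP in the gas phase is 6.6 kcal/mol higher than counted from the separated molecules. The depth of the complex is no sharp number here: in a double-zeta basis close partners borrow each other's basis functions, and that lowers both the complex and the transition state by a few kcal/mol against the separated molecules.

Where does the step lead, once the ring is closed? The step shows a reaction energy of -30.1 kcal/mol in electronic energy between the minima at the two ends of the path at B3LYP-D3(BJ)/def2-SVP in the gas phase. The step has a reaction energy of -38.1 kcal/mol in electronic energy between the minima at the two ends of the path at ωB97M-V/def2-TZVP//B3LYP-D3(BJ)/def2-SVP in the gas phase.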